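Question: follow the step `N#Cc1ccc([C@@H:3]([CH:6]=[CH2:5])[S:9][C:7]#[N:4])cc1>>N#Cc1ccc(/[CH:3]=[CH:6]\[CH2:5][N:4]=[C:7]=[S:9])cc1` along its path from the reactant end to the product end.

The ring of atoms in which the bonds change holds six atoms: C3, C6, C5, N4, C7 and S9. In the reactant, C3 carries the cyanophenyl ring, S9 and the vinyl group, whose carbons are C6 and C5. S9 is joined to C7, and C7 is triply bonded to N4. The three carbons C3, C6 and C5 make up one arm of the ring, and S9, C7 and N4 make up the other. The single bond between the arms joins S9 to C3 on the left of the arrow and N4 to C5 on the right. In the product, C5 is a methylene end attached to N4, and N4, C7 and S9 form a chain of two double bonds. C3 is a stereocentre as drawn in the reactant, and in the product it is an alkene carbon. The cyano group on the benzene ring lies outside the ring of six atoms and has the same bonds on both sides.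

Reading the two sides against each other, N4-C5 forms and S9-C3 breaks. Around the ring, C3-C6 rises to a double bond and C6-C5 drops to a single bond. C7-S9 rises to a double bond, and N4-C7 drops to a double bond.

The step drawn here, read from left to right, is a [3,3]-sigmatropic rearrangement of an allylic cyanate or thiocyanate to an isocyanate or isothiocyanate.

For the numbers on the way, energies are given in electronic energy at B3LYP-D3(BJ)/def2-SVP in the gas phase, unless something else is named, and a barrier is counted from the minimum at the reactant end of the path. For the bonds, the bond orders are of Wiberg's kind, in the IAO basis and the charges are IAO charges.

The atoms to watch are N4 and C5, where a bond forms, and S9 and C3, where one breaks. Once 51% of the stretch of the path in which the bonds change lies behind, the electronic energy at B3LYP-D3(BJ)/def2-SVP in the gas phase has come to 15.3 kcal/mol above the minimum at the reactant end of the path; N4-C5 measures 2.29 Å (bond order 0.22), S9-C3 measures 2.64 Å (0.31).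

Where does the transition state lie? The transition state is reached at 54% of the stretch of the path in which the bonds change. At the transition state the two forming and breaking bonds stand, on average, at 47% of their change in bond order; under 40% counts as early and over 60% as late, so it is central; the per cent of the stretch measures something else, the place on the way.

How high is the barrier to that saddle point? The calculation arrives at a barrier above the minimum at the reactant end of the path, in electronic energy at B3LYP-D3(BJ)/def2-SVP in the gas phase that comes to 15.3 kcal/mol. Beside it stands a barrier above the minimum at the reactant end of the path, in electronic energy at ωB97M-V/def2-TZVP//B3LYP-D3(BJ)/def2-SVP in the gas phase that comes to 25.7 kcal/mol.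

Do S9-C3 and N4-C5 change together or one after the other? Along the path S9-C3 changes before N4-C5.

Which of the two has come further at the transition state? At the transition state, N4-C5 is less advanced than S9-C3.

Now N4-C5 and S9-C3 once more, on the far side of the saddle point. Once 97% of the stretch of the path in which the bonds change lies behind, the electronic energy at B3LYP-D3(BJ)/def2-SVP in the gas phase has come to 2.1 kcal/mol below the minimum at the reactant end of the path; N4-C5 measures 1.51 Å (bond order 0.89), S9-C3 measures 3.03 Å (0.02).

The point at 97% of that stretch is not the path's end: its energy stands 13.2 kcal/mol above the minimum at the product end of the path. The step has a -15.3 kcal/mol reaction energy between the minima at the two ends of the path, in electronic energy at B3LYP-D3(BJ)/def2-SVP in the gas phase. This step's reaction energy is better taken from ωB97M-V/def2-TZVP, which on the same geometries gives -6.5 kcal/mol.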